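The azomethine imine `O=C1CC[N+:5](=[CH2:3])[N-:1]1` is a five-membered ring that holds two adjacent nitrogen atoms and a carbonyl group. Outside the ring lies a methylene carbon, C3, doubly bonded to N5, which carries the positive formal charge. N5 is bonded to N1, which carries the negative formal charge and stands next to the carbonyl carbon. The atoms C3, N5 and N1 make up the dipole, with N5 as its middle atom. In the alkene `C[C:8](CO)=[CH2:7]`, C7 is a methylene end, whereas C8 bears a methyl group and a hydroxymethyl group. One alkene carbon thus carries two groups and the other carries none.

Written out, the change is `O=C1CC[N+:5](=[CH2:3])[N-:1]1.C[C:8](CO)=[CH2:7]>>C[C@@:8]1(CO)[CH2:3][N:5]2CCC(=O)[N:1]2[CH2:7]1`. The step drawn here, read from left to right, is a 1,3-dipolar cycloaddition of an azomethine imine to an alkene. Reading the two sides against each other, C3-C8 and N1-C7 form. C3-N5 drops to a single bond, and C8-C7 drops to a single bond. The product as drawn holds two five-membered rings that share the nitrogen-nitrogen bond, and it carries no formal charges. In the product C8 is bonded to four carbon atoms: the methyl carbon, the hydroxymethyl carbon, C3 and C7. The carbonyl group and the hydroxymethyl group appear unchanged on both sides. Along the path the bonds change in one stage. The path followed passes through the exo transition state, the reference group being the methyl group on C8.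

The path can now be read from the reactant end. For the energies that come next, the setting, unless another is named: electronic energy, B3LYP-D3(BJ)/def2-SVP, the gas phase, with a barrier measured from the complex of the two partners. Throughout, by bond order is meant the Wiberg bond order in the IAO basis. The atoms to look at are C3 and C8, and N1 and C7. At 3% of the stretch of the path in which the bonds change, the electronic energy at B3LYP-D3(BJ)/def2-SVP in the gas phase is 8.3 kcal/mol above the complex of the two partners, with C3-C8 at 2.77 Å (bond order 0.05), N1-C7 at 2.58 Å (0.06). Where does the transition state lie? The transition state comes at 47% of the stretch of the path in which the bonds change. How high is it? The calculation puts the climb at an 18.7 kcal/mol barrier above the complex of the two partners, in electronic energy at B3LYP-D3(BJ)/def2-SVP in the gas phase. Beside it stands a 22.2 kcal/mol barrier above the complex of the two partners, in electronic energy at ωB97M-V/def2-TZVP//B3LYP-D3(BJ)/def2-SVP in the gas phase. How far have the bond changes come there? Judged by how far the bond changes have come at the transition state, 38% on average (under 40% early, over 60% late), the transition state is early; the per cent of the stretch says where it lies on the way, which is another measure.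

Again the atoms to read are C3 and C8, and N1 and C7. At 51% of the stretch of the path in which the bonds change, the electronic energy at B3LYP-D3(BJ)/def2-SVP in the gas phase is 18.6 kcal/mol above the complex of the two partners, with C3-C8 at 2.10 Å (bond order 0.46), N1-C7 at 2.15 Å (0.39). The path goes on beyond the point at 51% of that stretch: the energy there is still 50.8 kcal/mol above the minimum at the product end of the path. The step comes with a reaction energy of -32.2 kcal/mol between the minima at the two ends of the path, in electronic energy at B3LYP-D3(BJ)/def2-SVP in the gas phase.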